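The question: in `O=[C:7]1[CH2:5]/[C:8](=C/OC(F)(F)F)[O:6]1>>O=[C:7]=[CH2:5].FC(F)(F)OC=[C:8]=[O:6]`, and in the same splitting of `C[Si](C)(C)C/C=[C:8]1/[CH2:5][C:7](=O)[O:6]1`, what does exchanging the trifluoromethoxy group for the (trimethylsilyl)methyl group do to the barrier and to the transition state?

C5-C8 and C7-O6 break, C5-C7 rises to a double bond, and O6-C8 rises to a double bond. No bond forms. The ring has four members and comes apart into two molecules. The fragment holding C8 keeps the varied group, and the fragment holding C5 and C7 is the same in both members.

The change sits outside the ring. The varied group stands on the carbon that is double-bonded to C8, and that carbon is itself no reacting atom. The trifluoromethoxy group is joined to it through oxygen, the (trimethylsilyl)methyl group through a methylene carbon. How high is the barrier in each member? Which breaking bond has come further at the transition state? What charges sit on the atoms of the ring there?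

What follows is electronic energy at ωB97M-V/def2-TZVP on geometries from B3LYP-D3(BJ)/def2-SVP in the gas phase wherever nothing else is named, with each barrier counted from the reactant at its lowest located minimum. In the calculation, from the trifluoromethoxy member to the (trimethylsilyl)methyl member the barrier in electronic energy above the reactant at its lowest located minimum at ωB97M-V/def2-TZVP//B3LYP-D3(BJ)/def2-SVP in the gas phase goes up by 4.6 kcal/mol, from 46.8 kcal/mol to 51.4 kcal/mol. For the level of the geometries, the barrier in electronic energy above the reactant at its lowest located minimum at B3LYP-D3(BJ)/def2-SVP in the gas phase for the trifluoromethoxy member, 46.5 kcal/mol, is lower than that for the (trimethylsilyl)methyl member, 48.8 kcal/mol. Where does each step end? The products are two separate molecules, and the reaction energy in electronic energy between the separate, relaxed molecules of the two sides at ωB97M-V/def2-TZVP//B3LYP-D3(BJ)/def2-SVP in the gas phase for the (trimethylsilyl)methyl member, 30.7 kcal/mol, is lower than that for the trifluoromethoxy member, 34.5 kcal/mol.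

Now the transition states. The charges are IAO charges and the bond orders are of Wiberg's kind, in the IAO basis, at B3LYP-D3(BJ)/def2-SVP. The transition state is central in both members. The varied group stands beside C8, an end of C5-C8. That bond is taken up with C7-O6, the bond opposite it in the ring. C7-O6 is further along than C5-C8 at the transition state of the trifluoromethoxy member, and at the transition state of the (trimethylsilyl)methyl member, C5-C8 is less advanced than C7-O6. How far has each bond come, and what sits on C5 and C8? The two members are about the same in the share of its change in bond order that C5-C8 has made, the share of its change in bond order that C7-O6 has made, the charge on C5 and the charge on C8, all at the transition state.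

What, then, of the two atoms of C7-O6? The charge on O6 at the transition state of the (trimethylsilyl)methyl member, -0.57 e, is more negative than that at the transition state of the trifluoromethoxy member, -0.52 e, and the charge on C7 at the transition state of the (trimethylsilyl)methyl member, 0.52 e, is more negative than that at the transition state of the trifluoromethoxy member, 0.57 e.

Does the charge on C7 at the transition state go along with the barrier in this pair?

In this pair the lower barrier in electronic energy above the reactant at its lowest located minimum at ωB97M-V/def2-TZVP//B3LYP-D3(BJ)/def2-SVP in the gas phase goes with the more positive charge on C7 at the transition state.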